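`N#Cc1cccc([C:4]2=[CH:6][CH2:5][CH2:2]2)c1>>N#Cc1cccc([C:4]([CH:6]=[CH2:5])=[CH2:2])c1`

`Clc1ccccc1[C:4]1=[CH:6][CH2:5][CH2:2]1>>Clc1ccccc1[C:4]([CH:6]=[CH2:5])=[CH2:2]`

Each of the two reactions drawn here, read from left to right, is an electrocyclic ring opening of a cyclobutene.

The same four-membered carbon ring stands in the 3-cyanophenyl member and the 2-chlorophenyl member: C4 and C6 are joined by a double bond, and C5 and C2 are two methylene carbons that close the ring through a single bond between them. C4 carries an aryl ring, and C6 carries one hydrogen. In both reactions C5-C2 breaks, and no pair of atoms that is unbonded in the reactant becomes bonded. As drawn, C5-C6 rises to a double bond, C4-C2 rises to a double bond, and C6-C4 drops to a single bond. Each product is an open-chain diene with C2 and C5 as its methylene ends and the aryl ring on C4, an inner carbon of the chain. The one group that changes is the substituent on that aryl ring, which is bonded directly to the reacting atom C4. The substituent itself stands on no reacting atom. In the 2-chlorophenyl member, chlorine occupies the ring position ortho to the bond to C4. In the 3-cyanophenyl member, the cyano group occupies a meta position, one ring carbon along.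

Gaps of 1.0 kcal/mol or less are left uncalled; both levels use one set of geometries, optimised at B3LYP-D3(BJ)/def2-SVP; the kind of energy and the medium stay the same throughout: electronic energy, in the gas phase; either member's barrier starts from the reactant at its lowest located minimum.

The 3-cyanophenyl member's barrier stands at 35.4 kcal/mol and the 2-chlorophenyl member's at 36.6 kcal/mol at B3LYP-D3(BJ)/def2-SVP; the gap is 1.2 kcal/mol, and the lower barrier is the 3-cyanophenyl member's.

At ωB97M-V/def2-TZVP the barrier is 37.1 kcal/mol for the 3-cyanophenyl member and 38.4 kcal/mol for the 2-chlorophenyl member; the gap is 1.3 kcal/mol, and the lower barrier is the 3-cyanophenyl member's.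

Going from B3LYP-D3(BJ)/def2-SVP to ωB97M-V/def2-TZVP, the barrier of the 3-cyanophenyl member moves by +1.7 kcal/mol, that of the 2-chlorophenyl member by +1.8 kcal/mol; the gap between the two, counted as the 2-chlorophenyl member's barrier less the 3-cyanophenyl member's, changes from +1.2 kcal/mol to +1.3 kcal/mol, by 0.1 kcal/mol.

Across 177 counted pairs of 120 reactions in this class, barriers move by 2.3 kcal/mol in the median, gaps by 0.3 kcal/mol, each taken without its sign; in eight of ten pairs the gap moves by 1.1 kcal/mol at most; of the 110 pairs whose gap is called at B3LYP-D3(BJ)/def2-SVP, the order at ωB97M-V/def2-TZVP is the same in 99, the reverse in none and too close to call in 11; this pair is among those counted.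

Should a further pair of this class come up, take the gap at B3LYP-D3(BJ)/def2-SVP as the estimate of the gap at ωB97M-V/def2-TZVP, usually to within 1.1 kcal/mol; a barrier by itself moves by 2.3 kcal/mol in the median, at least twice as far as a gap (0.3 kcal/mol); how true either level is lies outside these numbers.

With 0.1 kcal/mol, the move of this pair's gap lies within the allowance of 1.1 kcal/mol; the 3-cyanophenyl member has the lower barrier at B3LYP-D3(BJ)/def2-SVP and at ωB97M-V/def2-TZVP alike: the order holds.

How often such an estimate holds was counted on some computed cases of the class; for further cases it may hold less often.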